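`Cl[C@H:11]1[CH2:2][C@H:6]2[CH:10]=[CH:8][C@@H:1]1[CH:5]=[CH:7]2`

Student: Which bonds change in this step, and what becomes of its barrier between two calculations?

Tutor: Start with the drawing, and with the chlorine on C11 and the two hydrogens on its neighbour C2: `Cl[C@H:11]1[CH2:2][C@H:6]2[CH:10]=[CH:8][C@@H:1]1[CH:5]=[CH:7]2>>Cl[CH:11]=[CH2:2].[cH:6]1[cH:10][cH:8][cH:1][cH:5][cH:7]1`. As drawn, from left to right, this step is a retro-Diels-Alder loss of an alkene from a bicyclooctadiene to an arene. The reactant is a bicyclic diene with two bridgeheads, C6 and C1, each bearing one hydrogen. Three bridges of two carbons run between them. One is C10 and C8, joined by a double bond; one is C7 and C5, also joined by a double bond; the third is saturated and runs from C6 through C2 and C11 to C1. Any two bridges close a six-membered ring with the bridgeheads. Each alkene carbon carries one hydrogen. Chlorine is the one substituent in the molecule. It stands on C11, which is bonded directly to bridgehead C1, while the methylene carbon C2 is bonded to bridgehead C6. The chlorine therefore lies two bonds from C1 and three from C6. The drawing marks C11, C6 and C1 as stereocentres.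

Now the changes. Two bonds break: C6-C2 and C1-C11. Each of them ties the saturated bridge to one bridgehead. Nothing forms between atoms that were apart. C11-C2 rises to a double bond, and the bridge leaves as chloroethene `[CH2:2]=[CH:11]Cl`, with chlorine and one hydrogen on C11 and two hydrogens on C2. The other six carbons stay as one ring, the arene `[cH:6]1[cH:10][cH:8][cH:1][cH:5][cH:7]1`, with one hydrogen on each. C6-C10, C6-C7, C8-C1 and C1-C5 gain double-bond character; C10-C8 and C5-C7, double as drawn in the reactant, are now drawn alike with them, and the stereocentres are gone.

On geometries from B3LYP-D3(BJ)/def2-SVP throughout: electronic energies in the gas phase, with barriers from the reactant at its lowest located minimum. -2.2 kcal/mol: by so much this step's barrier moves from B3LYP-D3(BJ)/def2-SVP, 30.7 kcal/mol, to B3LYP-D3(BJ)/def2-TZVP, 28.5 kcal/mol. Among the 112 steps of its class computed alike the median move is -2.5 kcal/mol; between -2.8 kcal/mol and -2.1 kcal/mol lie eight of ten: this step lies inside that span. A next step of this class computed alike: its barrier at B3LYP-D3(BJ)/def2-SVP plus the class's median, give or take 0.4 kcal/mol, is what to expect at B3LYP-D3(BJ)/def2-TZVP: it held in eight of ten or more of these steps. This step's own sum, 28.2 kcal/mol, misses its barrier at B3LYP-D3(BJ)/def2-TZVP by 0.3 kcal/mol: within the allowance; with nothing added the two barriers lie 2.2 kcal/mol apart; this step is one of the 112 steps counted. With the geometries unchanged, a better level, ωB97M-V/def2-TZVP, gives this step a barrier of 37.6 kcal/mol.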